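Read the drawing first: `C[C:3]([O:7][C@@H:6](Cc1ccccc1)[CH:5]=[CH2:2])=[NH:1]>>C[C:3](=[O:7])[NH:1][CH2:2]/[CH:5]=[CH:6]/Cc1ccccc1`. On the left, C3 carries a methyl group and is bonded to the N-H nitrogen N1 through a double bond and to O7 through a single bond. O7 is also bonded to C6, which bears a benzyl group and a hydrogen. C6 is joined to C5, the inner carbon of a vinyl group whose outer end is the methylene carbon C2. On the right, N1 is bonded to C2, O7 is a carbonyl oxygen on C3, and the benzyl group still stands on C6.

As drawn, from left to right, this step is a [3,3]-sigmatropic rearrangement of an allylic imidate to an amide (the Overman type).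

N1-C2 forms and O7-C6 breaks. In the same step C3-O7 rises to a double bond and N1-C3 drops to a single bond, while C6-C5 rises to a double bond and C5-C2 drops to a single bond. The reacting atoms form a ring of six atoms, and at the saddle point that ring is a chair.

How high is the climb to that saddle point? How far does the figure move with the kind of energy, with the level of theory and with the medium?

For what comes next, unless the sentence names something else, read every energy as electronic energy at ωB97M-V/def2-TZVP on geometries from B3LYP-D3(BJ)/def2-SVP in the gas phase and every barrier as measured from the reactant at its lowest located minimum. The rearrangement faces a barrier of 41.3 kcal/mol in electronic energy above the reactant at its lowest located minimum at ωB97M-V/def2-TZVP//B3LYP-D3(BJ)/def2-SVP in the gas phase. Zero-point energy comes in next, with a barrier of 39.9 kcal/mol in electronic energy with zero-point energy above the reactant at its lowest located minimum at ωB97M-V/def2-TZVP//B3LYP-D3(BJ)/def2-SVP in the gas phase. Enthalpy brings a barrier of 39.6 kcal/mol in enthalpy above the reactant at its lowest located minimum at ωB97M-V/def2-TZVP//B3LYP-D3(BJ)/def2-SVP in the gas phase. For free energy the calculation has a barrier of 40.1 kcal/mol in free energy (harmonic, 1 atm) above the reactant at its lowest located minimum at ωB97M-V/def2-TZVP//B3LYP-D3(BJ)/def2-SVP in the gas phase. Treating the low modes separately brings a barrier of 40.1 kcal/mol in free energy (low modes after Grimme, 1 atm) above the reactant at its lowest located minimum at ωB97M-V/def2-TZVP//B3LYP-D3(BJ)/def2-SVP in the gas phase.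

The standard state of a free energy is the reference concentration at which each dissolved species is counted. The switch of standard state brings a barrier of 40.1 kcal/mol in free energy (harmonic, 1 M) above the reactant at its lowest located minimum at ωB97M-V/def2-TZVP//B3LYP-D3(BJ)/def2-SVP in the gas phase. The same switch with the low modes treated separately brings a barrier of 40.1 kcal/mol in free energy (low modes after Grimme, 1 M) above the reactant at its lowest located minimum at ωB97M-V/def2-TZVP//B3LYP-D3(BJ)/def2-SVP in the gas phase.

Now the level of theory. One set of structures, the saddle point and the minima on both sides as optimised at B3LYP-D3(BJ)/def2-SVP, gives a barrier in electronic energy above the reactant at its lowest located minimum in the gas phase of 36.2 kcal/mol at B3LYP-D3(BJ)/def2-SVP, 42.9 kcal/mol at M06-2X/def2-TZVP, 40.8 kcal/mol at ωB97X-D/6-311+G(d,p), 41.4 kcal/mol at ωB97X-D/def2-TZVP and 41.3 kcal/mol at ωB97M-V/def2-TZVP. Set against the geometry's own level, in electronic energy in the gas phase, the change from B3LYP-D3(BJ)/def2-SVP to M06-2X/def2-TZVP//B3LYP-D3(BJ)/def2-SVP raises the barrier, counted from the reactant at its lowest located minimum, by 6.7 kcal/mol. Likewise, in electronic energy in the gas phase, the change from B3LYP-D3(BJ)/def2-SVP to ωB97X-D/def2-TZVP//B3LYP-D3(BJ)/def2-SVP raises the barrier, counted from the reactant at its lowest located minimum, by 5.2 kcal/mol. Beside these, in electronic energy in the gas phase, the change from B3LYP-D3(BJ)/def2-SVP to ωB97X-D/6-311+G(d,p)//B3LYP-D3(BJ)/def2-SVP raises the barrier, counted from the reactant at its lowest located minimum, by 4.6 kcal/mol.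

The medium comes last. At B3LYP-D3(BJ)/def2-SVP, in electronic energy, a conductor-like polarizable continuum model of toluene in place of the gas phase lowers the barrier, counted from the reactant at its lowest located minimum, by 1.5 kcal/mol. Beside it, at B3LYP-D3(BJ)/def2-SVP, in electronic energy, the SMD (solvation model based on density) continuum model of toluene in place of the gas phase lowers the barrier, counted from the reactant at its lowest located minimum, by 1.4 kcal/mol. With a second solvent, at B3LYP-D3(BJ)/def2-SVP, in electronic energy, a conductor-like polarizable continuum model of acetonitrile in place of the gas phase lowers the barrier, counted from the reactant at its lowest located minimum, by 2.8 kcal/mol. Alongside that, at B3LYP-D3(BJ)/def2-SVP, in electronic energy, the SMD (solvation model based on density) continuum model of acetonitrile in place of the gas phase lowers the barrier, counted from the reactant at its lowest located minimum, by 2.7 kcal/mol.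

The path ends with a reaction energy of -25.8 kcal/mol in electronic energy between the minima at the two ends of the path at B3LYP-D3(BJ)/def2-SVP in the gas phase. The same path shows a reaction energy of -22.3 kcal/mol in electronic energy between the minima at the two ends of the path at ωB97M-V/def2-TZVP//B3LYP-D3(BJ)/def2-SVP in the gas phase.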